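In `CO[B:4](OC)[CH2:1]/[CH:8]=[CH:9]/Cl`, the boron atom B4 carries two methoxy groups and the methylene carbon C1; C1 is attached to C8, which is double-bonded to C9, and C9 carries a chlorine atom, the double bond being drawn with C1 and the chlorine on opposite sides. In `C=C[CH:3]=[O:5]`, C3 is the carbonyl carbon of the aldehyde: it is double-bonded to O5 and carries a vinyl group and a hydrogen atom. The product side holds the single molecule `C=C[C@@H:3]([C@H:9](Cl)[CH:8]=[CH2:1])[O:5][B:4](OC)OC`. As drawn, from left to right, this step is an allylboration of an aldehyde. Two bonds are new on the product side: C9-C3 joins the two carbon chains, and B4-O5 joins boron to the aldehyde's oxygen. One bond is gone: C1-B4, the link between boron and the allyl chain. C9-C8 drops to a single bond, C8-C1 rises to a double bond, and O5-C3 drops to a single bond. C1 is now the terminal methylene of a vinyl group on C9, which gives the product two vinyl groups, one on C3 and one on C9. B4 is bound to three oxygen atoms, O5 and those of the two methoxy groups. C3 and C9 are adjacent stereocentres in the product, each drawn with a defined configuration. A reaction energy here is the product side's energy less the reactant side's, taken between the separate, relaxed molecules of the two sides; geometries, harmonic frequencies and energies are all computed at B3LYP-D3(BJ)/def2-SVP in the gas phase; in this class two molecules become one. This step's reaction energy is -42.8 kcal/mol in electronic energy and -39.4 kcal/mol with zero-point energy: a correction of +3.4 kcal/mol. The correction is a change in zero-point energy, the energy that every vibration keeps even at absolute zero: where two molecules join, part of their translation and rotation turns into new vibrations, which add to the product side's zero-point energy. Leaving the class aside and counting all 22,029 computed steps in which two molecules become one, none larger than 28 non-hydrogen atoms, the median of the corrections is +4.5 kcal/mol and four in five fall between +3.4 kcal/mol and +5.6 kcal/mol; for a similar step of a class not counted here: add 4.5 kcal/mol to its electronic reaction energy; margin 1.1 kcal/mol. That count is mostly of cycloadditions, though, and a whole class of any kind can lie outside its margin. Narrowed to this class (98 counted steps) the median correction is +4.0 kcal/mol and four in five fall between +3.3 kcal/mol and +4.6 kcal/mol; this step's own correction lies inside that range. With the class known, add 4.0 kcal/mol to a further step's electronic reaction energy to get the one with zero-point energy, with a margin of 0.7 kcal/mol (how far that range reaches from its median); the margins told here describe the correction's spread, not the reaction energy's accuracy. This step by the coarser rule: -38.3 kcal/mol, against -39.4 kcal/mol from the calculation, a gap of 1.1 kcal/mol, inside that rule's margin of 1.1 kcal/mol. The class's rule on this step: -42.8 kcal/mol plus 4.0 kcal/mol gives -38.8 kcal/mol, 0.6 kcal/mol from the computed -39.4 kcal/mol, inside the class's margin of 0.7 kcal/mol; of the two the class's rule lands nearer.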